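`C[Si](C)(C)C/[N:1]=[C:3](\C)[O:9][C:7](C)=O`

This case starts at a nitrogen that carries a trimethylsilylmethyl group, joined through its methylene carbon. The silicon atom is bonded to that methylene carbon and to three methyl groups. The nitrogen, N1, is double-bonded to C3, and C3 bears a methyl group and the oxygen O9. O9 in turn is bonded to C7, the carbonyl carbon of an acetyl group, so the reacting atoms lie in an open chain running N1, C3, O9, C7 in the reactant.

The reaction as drawn is `C[Si](C)(C)C/[N:1]=[C:3](\C)[O:9][C:7](C)=O>>C[Si](C)(C)C[N:1]([C:7](C)=O)[C:3](C)=[O:9]`. Set side by side, the two structures contain the same atoms and differ only in their connections; both are neutral as drawn, with no formal charge on any atom. No hydrogen changes place. On the right, N1 carries three carbon substituents: the methylene carbon, C3 and C7. C7 has left O9 and stands on N1, with its methyl group and its carbonyl oxygen still attached. So the acetyl group passes from O9 to N1, two atoms that are both bonded to C3 on either side of the arrow.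

One bond forms, N1-C7, and one breaks, O9-C7. C3 keeps its bonds to N1, to O9 and to its methyl group, and what changes there is bond order: C3-O9 rises to a double bond and C3-N1 drops to a single bond. The product therefore has two acetyl groups on N1, one built on C3 and one on C7. The trimethylsilylmethyl group stands on N1 on both sides and takes no part in the bond changes as drawn. What the drawings leave open is the height of the saddle point between these two structures.

No structure was relaxed in a solvent: each number there rests on single points at the gas-phase geometries and is set against the gas phase; energies are electronic, at B3LYP-D3(BJ)/def2-SVP, the barrier counted from the minimum at the reactant end of the path; 0.5 kcal/mol or less counts as about the same. In the calculation, the acetyl transfer has a barrier of 19.0 kcal/mol in the gas phase. With the conductor-like model, acetonitrile lowers the barrier by 0.9 kcal/mol; toluene lowers it by 0.5 kcal/mol: the second counts as about the same as in the gas phase. With SMD, acetonitrile lowers the barrier by 1.2 kcal/mol; toluene lowers it by 1.2 kcal/mol. The two continuum models part most for toluene: SMD gives a barrier 0.7 kcal/mol lower than the conductor-like model. Charges are IAO charges. The labelled atoms are N1, the nitrogen bearing the trimethylsilylmethyl group; C3, the carbon double-bonded to N1 in the reactant; O9, the oxygen bonded to C3 and C7 in the reactant; and C7, the carbonyl carbon of the acetyl group; at them N1-C7 forms, O9-C7 breaks, C3-O9 rises to a double bond and C3-N1 drops to a single bond. At the transition state the labelled atoms bear 0.11 e more charge, signs aside, than at the reactant end of the path. Of every 100 steps computed alike whose labelled atoms bear over 0.10 e more charge, signs aside, at the transition state, acetonitrile in the conductor-like model lowers the barrier in 64, leaves it about the same in 21 and raises it in 15: this step is one of the 64 with the lower barrier; in SMD acetonitrile lowers this step's barrier.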